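I start with what is drawn. The diene is `[CH2:8]=[CH:9][C:5](=[CH2:2])C`, and its two ends are C2 and C8. The methyl group stands on C5, between C2 and C9. The other partner is `[CH2:6]=[C:7](Cl)C=O`. Its C7 carries a chlorine atom and an aldehyde group, and its C6 is a bare methylene end. Two bonds must form: C8-C6 and C2-C7. Then C9-C5 rises to a double bond, while C5-C2, C8-C9 and C6-C7 each drop to a single bond. The reacting atoms make a ring of six, in an endo transition state, with the aldehyde's carbonyl group s-cis to the C6-C7 double bond.

Now the one change. The fluoro member starts from `[CH2:8]=[CH:9][C:5](=[CH2:2])F`, with a fluorine atom on C5 in place of the methyl group. Everything else stays as drawn. C5 takes no new bond of its own. It sits next to C2, and C2 takes the new bond to C7.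

What would one expect from the structures alone? The forecaster reasoned that the methyl group would release electron density into the diene. It reasoned that this should narrow the gap between the diene's filled orbital and the empty orbital of the aldehyde partner. The forecaster thought that fluorine's lone pairs would donate too, but that its inductive pull would outweigh that donation. The forecaster expected the methyl member to reach its transition state more easily than the fluoro member. It also guessed a figure for the gap between the two barriers.

Energies are given in electronic energy at ωB97M-V/def2-TZVP//B3LYP-D3(BJ)/def2-SVP in the gas phase, unless something else is named, and a barrier is counted from the separated molecules. The blind forecast that the methyl member would have the lower barrier holds: the barrier in electronic energy above the separated molecules at ωB97M-V/def2-TZVP//B3LYP-D3(BJ)/def2-SVP in the gas phase for the methyl member, 15.1 kcal/mol, is lower than that for the fluoro member, 17.2 kcal/mol. On the size of the gap, the blind forecast of 1.5 kcal/mol for the gap by which the methyl member would lie below the other, both barriers taken in electronic energy above the separated molecules at ωB97M-V/def2-TZVP//B3LYP-D3(BJ)/def2-SVP in the gas phase, came out 0.6 kcal/mol too small, which counts as a hit. With fluoro in place of methyl on C5, the barrier in electronic energy above the separated molecules at ωB97M-V/def2-TZVP//B3LYP-D3(BJ)/def2-SVP in the gas phase of the fluoro member lies 2.1 kcal/mol above that of the methyl member.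

I go to the transition states now. Bond orders are Wiberg bond orders in the IAO basis, at B3LYP-D3(BJ)/def2-SVP. The group on C5 stands next to C2. The bond I ask about is C2-C7, and I hold it beside C8-C6. I take methyl: C8-C6 at the transition state of the methyl member, 2.00 Å, is shorter than C2-C7, 2.67 Å. C8-C6 is further along than C2-C7 at the transition state of the methyl member. I take fluoro the same way: C8-C6 at the transition state of the fluoro member, 1.99 Å, is shorter than C2-C7, 2.70 Å. At the transition state of the fluoro member, C2-C7 is less advanced than C8-C6. I set the two side by side: the two members are about the same in the C8-C6 distance, the C2-C7 distance, the share of its change in bond order that C8-C6 has made and the share of its change in bond order that C2-C7 has made, all at the transition state.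

Where on the path do these saddle points stand? The transition state is early in both members. Where does the step end? I compare the two products with their starting molecules: the reaction energy in electronic energy between the separate, relaxed molecules of the two sides at ωB97M-V/def2-TZVP//B3LYP-D3(BJ)/def2-SVP in the gas phase for the methyl member, -49.3 kcal/mol, and that for the fluoro member, -48.3 kcal/mol, are about the same. One pair of barriers remains for me to place: the barrier in electronic energy above the separated molecules at B3LYP-D3(BJ)/def2-SVP in the gas phase for the fluoro member, 9.5 kcal/mol, is higher than that for the methyl member, 6.9 kcal/mol.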